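Which bonds have to be made in `[CH2:4]=[N+:2]=[N-:3].CN(c1ccccc1)[C:9]#[N:8]>>CN(c1ccccc1)[C:9]1=[N:8][N:3]=[N:2][CH2:4]1`, and which of the bonds already there are involved?

Two bonds have to be made, C4-C9 and N3-N8, and three bonds already present are involved as well: C4-N2, C9-N8 and N2-N3. As drawn, from left to right, this step is a 1,3-dipolar cycloaddition of a diazo compound to a nitrile.

Let us take the molecules one at a time. One partner, `[CH2:4]=[N+:2]=[N-:3]`, is diazomethane, a chain of three heavy atoms. C4 is a methylene end with two hydrogens, joined to the middle atom N2 by a double bond. N2 carries the formal positive charge, and the outer atom N3 carries the formal negative charge. The other partner, `CN([C:9]#[N:8])c1ccccc1`, has its reacting atoms in the cyano group, where C9 is triple-bonded to N8. C9 bears one substituent, an amine nitrogen that carries a methyl group and a phenyl ring. N8 bears nothing beyond its bond to C9.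

The labels now pair the atoms: C4 bonds to C9, and N3 bonds to N8, so each end of the three-atom chain is joined to one atom of the cyano group. C4-N2 drops to a single bond. C9-N8 is a triple bond in the reactant and a double bond in the product. N2-N3 is drawn as a double bond on both sides of the arrow. No atom leaves either molecule.

The product, `CN([C:9]1=[N:8][N:3]=[N:2][CH2:4]1)c1ccccc1`, holds a new ring of five atoms, closed by C4-C9 and N3-N8, and it bears no formal charges. C4 is now a ring methylene, and C9 bears the amine nitrogen as its substituent on the ring.

In this class two molecules meet at the saddle point; level, geometries and harmonic frequencies: B3LYP-D3(BJ)/def2-SVP, gas phase; both barriers count from the separated molecules. The energy that vibrations keep at absolute zero, the zero-point energy, differs between starting point and saddle point: that difference is added. 19.2 kcal/mol in electronic energy, 20.6 kcal/mol with zero-point energy: a correction of +1.4 kcal/mol. 47 reactions of the class are counted: their median correction is +1.4 kcal/mol, and four of five run from +0.9 kcal/mol to +1.8 kcal/mol. Adding 1.4 kcal/mol to the electronic barrier of each of these reactions gave the one with zero-point energy to within 0.5 kcal/mol in at least four cases in five: the margin to keep. Here: 19.2 kcal/mol plus 1.4 kcal/mol makes 20.6 kcal/mol, against 20.6 kcal/mol computed: 0.0 kcal/mol apart, inside the margin.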